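`C/[N:7]=[N+:1](\C)[N-:6]c1ccc(Br)cc1.Br[C:4]#[CH:3]>>C[N:7]1[N:1](C)[N:6](c2ccc(Br)cc2)[CH:3]=[C:4]1Br`

`C/[N:7]=[N+:1](\C)[N-:6]c1ccccc1.Br[C:4]#[CH:3]>>C[N:7]1[N:1](C)[N:6](c2ccccc2)[CH:3]=[C:4]1Br`

The two reactions shown share their class: either one, taken from left to right as drawn, is a 1,3-dipolar cycloaddition of an azimine to an alkyne.

A single change separates the two structures: N6 carries a 4-bromophenyl group in the 4-bromophenyl member and a phenyl group in the phenyl member. On the left-hand side of each reaction stand two molecules. One is the azimine, an open chain of three nitrogen atoms in the sequence N7, N1, N6, with a methyl group on N7 and another on N1, a positive formal charge on N1 and a negative formal charge on N6. The other is the alkyne, with bromine on C4 and hydrogen on C3. On the right-hand side stands one uncharged molecule, whose ring of five atoms runs N7, N1, N6, C3, C4. This ring has two bonds that the left-hand side lacks: N7-C4 and N6-C3. The double bond N7-N1 drops to a single bond, and C4-C3, drawn triple on the left-hand side, is drawn double on the right-hand side. None of the bonds drawn on the left-hand side breaks. The changed group stands directly on N6, an atom whose bonds change, on both sides of the reaction: on the chain end at the left and on a ring atom at the right. The bromine atom that distinguishes the 4-bromophenyl member sits further off, on the aryl carbon opposite the one attached to N6.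

Lower means further towards the negative; at 1.0 kcal/mol or less apart, two reaction energies are too close to call; the reaction energies compared are electronic ones, for the gas phase; the four numbers rest on the structures optimised at B3LYP-D3(BJ)/def2-SVP; right-hand side less left-hand side, taken between the separate, relaxed molecules of the two sides: that is either member's reaction energy.

At B3LYP-D3(BJ)/def2-SVP, -60.4 kcal/mol is computed as the reaction energy of the 4-bromophenyl member, -71.4 kcal/mol as that of the phenyl member: a difference of 11.0 kcal/mol, and the phenyl member lies lower.

At ωB97M-V/def2-TZVP the 4-bromophenyl member shows a reaction energy of -61.9 kcal/mol, the phenyl member one of -71.1 kcal/mol: a difference of 9.2 kcal/mol, and the phenyl member lies lower.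

Run the phenyl member's reaction forwards and the 4-bromophenyl member's backwards, on paper: the energy of that exchange is the phenyl member's reaction energy less the 4-bromophenyl member's.

The 4-bromophenyl member's reaction energy shifts by -1.5 kcal/mol between B3LYP-D3(BJ)/def2-SVP and ωB97M-V/def2-TZVP; the phenyl member's shifts by +0.3 kcal/mol; with its sign, the difference is -11.0 kcal/mol before and -9.2 kcal/mol after the change, 1.8 kcal/mol apart.

The count for this class covers 570 pairs built from 377 reactions: a pair's difference changes by a median of 1.1 kcal/mol, against 1.6 kcal/mol for a reaction energy alone, both as sizes; in eight pairs out of ten the change is 2.0 kcal/mol or less; a lower member is named at B3LYP-D3(BJ)/def2-SVP in 447 pairs; at ωB97M-V/def2-TZVP that member stays lower in 417, gives way in 1, and the call is too close in 29; this pair is part of that count.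

In the case of one more pair from this class, carry the difference at B3LYP-D3(BJ)/def2-SVP over unchanged; eight times out of ten the difference at ωB97M-V/def2-TZVP lies within 2.0 kcal/mol of that; the lower member stays the lower in 417 of 447 pairs that can be ranked; the 1.1 kcal/mol of a difference compares with 1.6 kcal/mol for a reaction energy on its own: larger, though not double; whether either level is right in itself, these counts do not say.

The rule, applied to this pair, misses by 1.8 kcal/mol, within the 2.0 kcal/mol allowed; the phenyl member stays the lower member, at B3LYP-D3(BJ)/def2-SVP and at ωB97M-V/def2-TZVP.

How often such an estimate holds was counted on some computed cases of the class; for further cases it may hold less often.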